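Start with me at the reactant end, where the two molecules lie side by side and every bond is still as drawn. One partner is `Br[C:2]#[N+:4][O-:3]`: a bromine on C2, a triple bond from C2 to N4, and O3 on N4 carrying the formal negative charge while N4 carries the positive one. The other is `C[C:8](C)=[CH:7]C=O`: C8 bears two methyl groups, C7 bears one hydrogen and the aldehyde group, and a double bond joins C7 and C8.

Now look at the product, `C[C:8]1(C)[O:3][N:4]=[C:2](Br)[C@H:7]1C=O`. What has to happen to get there? Two bonds form. C2-C7 forms, joining the bromine-bearing carbon to the carbon next to the aldehyde. O3-C8 forms, tying the oxygen to the dimethyl carbon. The triple bond C2-N4 drops to a double bond, and C7-C8 drops to a single bond. The formal charges on N4 and O3 are gone, and the product holds a ring of five atoms, with the aldehyde group and the bromine on neighbouring ring carbons.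

At the saddle point the reacting atoms C2, N4, O3, C8 and C7 form a ring of five atoms, and the aldehyde's carbonyl group there is s-cis to the reacting C7-C8 double bond.

So here are the questions you carry along the path. Where on it does the transition state lie? How high is it? And how do the two new bonds stand relative to each other when you get there?

You need two conventions to read what comes. On the energies: unless something else is named, an energy here is an electronic energy at B3LYP-D3(BJ)/def2-SVP in the gas phase, and a barrier is counted from the complex of the two partners. On the bonds: the bond orders are of Wiberg's kind, in the IAO basis.

Now walk. Keep your eye on the two gaps, from C2 to C7 and from O3 to C8. In the calculation, at 26% of the stretch of the path in which the bonds change the electronic energy at B3LYP-D3(BJ)/def2-SVP in the gas phase is 12.6 kcal/mol above the complex of the two partners, with C2-C7 at 2.35 Å (bond order 0.20), O3-C8 at 2.33 Å (0.18).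

Where is the top? You find that the transition state lies at 30% of the stretch of the path in which the bonds change. In terms of the bonds, judged by how far the bond changes have come, the transition state is early. And the two new bonds there? C2-C7 and O3-C8 are about equally far along at the transition state.

How high is that top? The path's own level gives a barrier of 12.7 kcal/mol in electronic energy above the complex of the two partners at B3LYP-D3(BJ)/def2-SVP in the gas phase. On the same geometries, the second level returns a barrier of 15.0 kcal/mol in electronic energy above the complex of the two partners at ωB97M-V/def2-TZVP//B3LYP-D3(BJ)/def2-SVP in the gas phase.

Is there any stopping place on the way across? The computed profile says that the path has a single stage.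

Go on past the saddle point and look once again at the same two gaps and at the energy that goes with them. Further toward the product, at 49% of the stretch of the path in which the bonds change the electronic energy at B3LYP-D3(BJ)/def2-SVP in the gas phase is 8.6 kcal/mol above the complex of the two partners, with C2-C7 at 2.08 Å (bond order 0.49), O3-C8 at 2.11 Å (0.39).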